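What do the drawings settle on their own? In `CC(C)/[CH:3]=[N+:5](/C)[CH2-:6]` C3 bears an isopropyl group and is double-bonded to N5, N5 bears a methyl group, and C6 is a methylene end with the formal negative charge, bonded to the formally positive N5. In `OC[C:7]#[CH:4]` C7 bears a hydroxymethyl group, while C4 bears a hydrogen. Each molecule therefore offers two carbon ends, one with a carbon substituent and one without it among the reacting pair: C3 against C6, and C7 against C4. Two ways of joining them exist, and the drawings alone cannot choose between them.

The substituted carbon at substituted carbon path is `CC(C)/[CH:3]=[N+:5](/C)[CH2-:6].OC[C:7]#[CH:4]>>CC(C)[C@@H:3]1[N:5](C)[CH2:6][CH:4]=[C:7]1CO`. Here C3-C7 and C6-C4 form, and the product ring has five atoms, with the hydroxymethyl group on the ring carbon bonded to the one bearing the isopropyl group. The substituted carbon at unsubstituted carbon path runs `CC(C)/[CH:3]=[N+:5](/C)[CH2-:6].OC[C:7]#[CH:4]>>CC(C)[C@H:3]1[N:5](C)[CH2:6][C:7](CO)=[CH:4]1`. Here C3-C4 and C6-C7 form, and the product is `CC(C)[C@@H:3]1[CH:4]=[C:7](CO)[CH2:6][N:5]1C`. In both products C3-N5 drops to a single bond, and the triple bond between C4 and C7 stands as a double bond. In the calculation the reacting atoms form a ring of five atoms at each transition state.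

What has to be known? How far have the new bonds come at each transition state? Are the two bonds of one path equally far along? How high is each barrier, counted from one common zero? Which path has the lower barrier, and by how much?

Bond progress needs a definition: by bond order is meant the Wiberg bond order in the IAO basis, by charge the IAO charge, at B3LYP-D3(BJ)/def2-SVP. Take the pair C3-C7 and C6-C4. The calculation finds that C3-C7 stands at 16% of its change in bond order at the transition state of the substituted carbon at substituted carbon path, and C6-C4 stands at 20% of its change in bond order. The rival pair is C3-C4 and C6-C7: C3-C4 stands at 17% of its change in bond order at the transition state of the substituted carbon at unsubstituted carbon path, and C6-C7 stands at 16% of its change in bond order. Where do these structures stand on their paths? The transition state is early in both paths.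

Now the heights, which geometry alone cannot supply. For the energies, the level is ωB97M-V/def2-TZVP//B3LYP-D3(BJ)/def2-SVP in the gas phase, the energies are given in electronic energy and a barrier is counted from the separated molecules, unless something else is named. Going from the substituted carbon at substituted carbon path to the substituted carbon at unsubstituted carbon path lowers the barrier in electronic energy above the separated molecules at ωB97M-V/def2-TZVP//B3LYP-D3(BJ)/def2-SVP in the gas phase by 1.4 kcal/mol, from -0.4 kcal/mol to -1.8 kcal/mol. On these barriers, the substituted carbon at unsubstituted carbon path is favoured over the substituted carbon at substituted carbon path, of the paths computed.

A sceptic does not stop at the verdict and asks what sets the two transition states apart. Is either pair of new bonds uneven? At the transition state of the substituted carbon at substituted carbon path, C6-C4 and C3-C7 are about equally far along, and at the transition state of the substituted carbon at unsubstituted carbon path, C3-C4 and C6-C7 are about equally far along. What about the charges on the two carbon ends of `[CH2-:6]/[N+:5](C)=[CH:3]\C(C)C`? At the isopropyl-bearing end, the charge on C3 at the transition state of the substituted carbon at substituted carbon path, -0.15 e, and that at the transition state of the substituted carbon at unsubstituted carbon path, -0.13 e, are about the same. At the methylene end, the charge on C6 at the transition state of the substituted carbon at substituted carbon path, -0.31 e, is more positive than that at the transition state of the substituted carbon at unsubstituted carbon path, -0.34 e. And the carbons of the triple bond? The optimised structure on one side has C7 with a charge of -0.11 e at the transition state of the substituted carbon at substituted carbon path and C4 with a charge of -0.26 e. The other side has C7 with a charge of -0.09 e at the transition state of the substituted carbon at unsubstituted carbon path and C4 with a charge of -0.28 e.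

Two checks remain. Do the two ring products differ in energy? The reaction energy in electronic energy between the separate, relaxed molecules of the two sides at ωB97M-V/def2-TZVP//B3LYP-D3(BJ)/def2-SVP in the gas phase on the substituted carbon at substituted carbon path, -88.6 kcal/mol, and that on the substituted carbon at unsubstituted carbon path, -88.7 kcal/mol, are about the same. And what do the same two barriers come to at the level of the geometries? The barrier in electronic energy above the separated molecules at B3LYP-D3(BJ)/def2-SVP in the gas phase on the substituted carbon at substituted carbon path, -3.3 kcal/mol, and that on the substituted carbon at unsubstituted carbon path, -4.2 kcal/mol, are about the same.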